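`CC[C:4](C)(C)[C:8](=O)[N:5]=[N+:1]=[N-:3]>>CC[C:4](C)(C)[N:5]=[C:8]=O.[N:1]#[N:3]`

`CC(C)(C)[C:4](C)(C)[C:8](=O)[N:5]=[N+:1]=[N-:3]>>CC(C)(C)[C:4](C)(C)[N:5]=[C:8]=O.[N:1]#[N:3]`

Taken from left to right as drawn, the one reaction is a Curtius rearrangement and so is the other.

The ethyl member and the tert-butyl member share one reacting core: in each, the quaternary carbon C4 is bonded to the carbonyl carbon C8, C8 carries the oxygen and N5, and N5 opens the azide chain of N5, N1 and N3. The left-hand side of each reaction is a single molecule, an acyl azide. The right-hand side of each consists of two molecules: an isocyanate, in which C4 is bonded to N5 and N5 to C8, and molecular nitrogen, made up of N1 and N3. C4-N5 forms, a bond that the left-hand side lacks. C4-C8 breaks, and N5-N1 breaks. C8-N5 rises to a double bond, and N1-N3 rises to a triple bond. The one group that is changed stands on C4: an ethyl group in the ethyl member, a tert-butyl group in the tert-butyl member. C4 is itself an atom whose bonds change. On the left-hand side the changed group is bonded to C4, which carries C8; on the right-hand side it is bonded to C4, which carries N5.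

The structures of reactants and products were optimised once, in the gas phase, and both media use them; for both members the reaction energy is taken between the separate, relaxed molecules of the two sides, right-hand side less left-hand side; which member has the lower, that is the more negative, reaction energy is said only for differences above 1.0 kcal/mol; the reaction energies compared are electronic ones, from the single level B3LYP-D3(BJ)/def2-SVP.

In the gas phase, -45.9 kcal/mol is computed as the reaction energy of the ethyl member, -47.4 kcal/mol as that of the tert-butyl member: a difference of 1.5 kcal/mol, and the tert-butyl member lies lower.

The reaction energies in a conductor-like polarizable continuum model of toluene are -45.7 kcal/mol (the ethyl member) and -47.2 kcal/mol (the tert-butyl member); the tert-butyl member's reaction energy is the lower of the two, by 1.5 kcal/mol.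

Run the tert-butyl member's reaction forwards and the ethyl member's backwards, on paper: the energy of that exchange is the tert-butyl member's reaction energy less the ethyl member's.

On going from the gas phase to the conductor-like model of toluene the reaction energy of the ethyl member shifts by +0.2 kcal/mol, the one of the tert-butyl member by +0.2 kcal/mol: the difference stays at -1.5 kcal/mol, the same to the tenth.

From 203 reactions of this class 297 pairs were formed and counted: one reaction energy shifts by 0.3 kcal/mol and a pair's difference by 0.2 kcal/mol (median sizes); in eight pairs out of ten the difference changes by 0.5 kcal/mol at most; a lower member is named in the gas phase in 148 pairs; in the conductor-like model of toluene that member stays lower in 139, gives way in none, and the call is too close in 9; this pair is part of that count.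

If a further pair from the class is to be judged, estimate the difference in the conductor-like model of toluene by the one in the gas phase; eight times out of ten the two lie within 0.5 kcal/mol; the lower member stays the lower in 139 of 148 pairs that can be ranked; the 0.2 kcal/mol of a difference compares with 0.3 kcal/mol for a reaction energy on its own: larger, though not double; whether the continuum model is right in itself, these counts do not say.

In this pair the difference is the same to the tenth at both settings, within the rule's 0.5 kcal/mol; the tert-butyl member stays the lower member, in the gas phase and in the conductor-like model of toluene.

How often such an estimate holds was counted on some computed cases of the class; for further cases it may hold less often.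

On the same geometries the more reliable ωB97M-V/def2-TZVP gives gas-phase reaction energies of -55.2 kcal/mol for the ethyl member and -56.7 kcal/mol for the tert-butyl member.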